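Take this step: `C/[N:5]=[N+:8](\C)[N-:3]C.N#CC[C:7]#[CH:6]>>C[N:5]1[N:8](C)[N:3](C)[C:7](CC#N)=[CH:6]1`. Which bonds have to be made? N5-C6 and N3-C7 are the two new bonds, and nothing on the drawing breaks outright. N5-N8 drops to a single bond. C6-C7, a triple bond on the left, stands as a double bond on the right.

Now look at the atoms themselves. N5, N8 and N3 each carry a methyl group, with a formal plus on N8 and a formal minus on N3. C6 is the alkyne end that bears hydrogen, and C7 bears a methylene with the cyano group on it. Join N5 to C6 and N3 to C7, and the product has a ring of five atoms.

The step drawn here, read from left to right, is a 1,3-dipolar cycloaddition of an azimine to an alkyne.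

Between the two sides lies a saddle point, and there the reacting atoms form a ring of five atoms. It was optimised at B3LYP-D3(BJ)/def2-SVP, as were the minima on both sides. Every other level you meet today is a single point on those geometries. What barrier does each level put on this saddle point? What reaction energy goes with each? And how large is each shift against the level of the optimisation?

One convention for what comes: here the level is B3LYP-D3(BJ)/def2-SVP in the gas phase, energies are told in electronic energy and a barrier is measured from the separated molecules, save where something else is named.

The optimisation's own energies give an 11.6 kcal/mol barrier above the separated molecules, in electronic energy at B3LYP-D3(BJ)/def2-SVP in the gas phase. Now take the single points, one functional after another, one basis set after another. The opening single point yields a 19.6 kcal/mol barrier above the separated molecules, in electronic energy at B3LYP/6-31G(d)//B3LYP-D3(BJ)/def2-SVP in the gas phase. The second returns a 15.8 kcal/mol barrier above the separated molecules, in electronic energy at B3LYP-D3(BJ)/def2-TZVP//B3LYP-D3(BJ)/def2-SVP in the gas phase. What about the remaining levels? You then meet a 14.3 kcal/mol barrier above the separated molecules, in electronic energy at ωB97X-D/def2-SVP//B3LYP-D3(BJ)/def2-SVP in the gas phase in the calculation. Its partner with the other basis set delivers a 16.7 kcal/mol barrier above the separated molecules, in electronic energy at ωB97X-D/6-311+G(d,p)//B3LYP-D3(BJ)/def2-SVP in the gas phase. The last of the series computes to a 16.3 kcal/mol barrier above the separated molecules, in electronic energy at M06-2X/def2-TZVP//B3LYP-D3(BJ)/def2-SVP in the gas phase.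

And the two ends of the path? The optimisation's own energies come with a -56.9 kcal/mol reaction energy between the separate, relaxed molecules of the two sides, in electronic energy at B3LYP-D3(BJ)/def2-SVP in the gas phase. In the same order of single points, you find a -48.9 kcal/mol reaction energy between the separate, relaxed molecules of the two sides, in electronic energy at B3LYP/6-31G(d)//B3LYP-D3(BJ)/def2-SVP in the gas phase. Then stands a -49.1 kcal/mol reaction energy between the separate, relaxed molecules of the two sides, in electronic energy at B3LYP-D3(BJ)/def2-TZVP//B3LYP-D3(BJ)/def2-SVP in the gas phase. The next entry is a -63.1 kcal/mol reaction energy between the separate, relaxed molecules of the two sides, in electronic energy at ωB97X-D/def2-SVP//B3LYP-D3(BJ)/def2-SVP in the gas phase. Its partner carries a -56.9 kcal/mol reaction energy between the separate, relaxed molecules of the two sides, in electronic energy at ωB97X-D/6-311+G(d,p)//B3LYP-D3(BJ)/def2-SVP in the gas phase. The series closes with a -54.3 kcal/mol reaction energy between the separate, relaxed molecules of the two sides, in electronic energy at M06-2X/def2-TZVP//B3LYP-D3(BJ)/def2-SVP in the gas phase.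

Back to the saddle point, for the shifts, level by level and in the same order. In electronic energy in the gas phase, the change from B3LYP-D3(BJ)/def2-SVP to B3LYP/6-31G(d)//B3LYP-D3(BJ)/def2-SVP raises the barrier, counted from the separated molecules, by 8.0 kcal/mol. Take the second single point: in electronic energy in the gas phase, the change from B3LYP-D3(BJ)/def2-SVP to B3LYP-D3(BJ)/def2-TZVP//B3LYP-D3(BJ)/def2-SVP raises the barrier, counted from the separated molecules, by 4.2 kcal/mol. For the third, in electronic energy in the gas phase, the change from B3LYP-D3(BJ)/def2-SVP to ωB97X-D/def2-SVP//B3LYP-D3(BJ)/def2-SVP raises the barrier, counted from the separated molecules, by 2.7 kcal/mol. For the fourth, in electronic energy in the gas phase, the change from B3LYP-D3(BJ)/def2-SVP to ωB97X-D/6-311+G(d,p)//B3LYP-D3(BJ)/def2-SVP raises the barrier, counted from the separated molecules, by 5.1 kcal/mol. And for the fifth, in electronic energy in the gas phase, the change from B3LYP-D3(BJ)/def2-SVP to M06-2X/def2-TZVP//B3LYP-D3(BJ)/def2-SVP raises the barrier, counted from the separated molecules, by 4.7 kcal/mol.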